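Take a look at this step with me: `n1c(c(n(C)cc1-c1c[nH]c2c1cc(c[n:2]2)F)=O)NC[C@H]1OCCC1.[CH3:3][Br:6]>>C([C@H]1OCCC1)Nc1c(n(cc(n1)-c1c2cc(F)c[n+:2]([CH3:3])c2[nH]c1)C)=O.[Br-:6]`.

The forecaster pictured N2 attacking C3 from behind, in a line with the bromine that must leave. And what is the price of that attack? The forecaster reasoned that two neutral partners would have to become a cation and a bromide ion. It concluded that nothing would be there to ease this separation of charge, and that the transition state should be late, with much of the charge transferred.

How willing should N2 be? The forecaster judged N2 a reasonably good nucleophile, and it thought the fused pyrrole ring would feed density towards it. The fluorine should take a little of that density away. What about the hydrogen on the ring nitrogen beside N2? The forecaster assumed that this hydrogen might hold the bromine in contact, and that this would add a little to the barrier. Two things should pull the other way. The forecaster argued that the large substrate could stabilize the growing dipole better than a small pyridine could, and it thought bromide would be a much better leaving group than chloride. The forecaster concluded with a single figure for the barrier.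

And the geometry? The forecaster reasoned that a late transition state should have the carbon-bromine bond stretched well beyond its normal length. It expected the bond from N2 to C3 to be clearly longer than in the product and well developed all the same.

Now let us turn to the calculation. In kind, the step is a displacement of halide from an alkyl halide by the ring nitrogen of a pyridine-type heteroarene. The origin of energies and geometries is a neural network potential, OrbMol v2. Barriers start from the complex of both partners, in gas-phase electronic energy, save where noted.

How high is the climb? The calculation returns a 31.7 kcal/mol barrier. The blind forecast of 22.0 kcal/mol for the barrier proved 9.7 kcal/mol too low. The path began from a single initial conformer.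

What does the saddle point look like? Charges and Wiberg bond orders were computed with GFN2-xTB. The computed structure has an angle N2-C3-Br6 of 176° in the transition state. It also carries an N2-C3 bond order of 0.37 at the saddle point and a C3-Br6 bond order of 0.57.

Now you can go through the distances. Begin with the bond that breaks, C3-Br6. The calculation finds C3-Br6 measuring 1.94 Å at the reactant end and a C3-Br6 distance of 2.47 Å at the transition state. The forecast of 2.43 Å for C3-Br6 lay 0.04 Å too short.

And N2-C3, the new bond? The optimised structures give N2-C3 measuring 1.47 Å at the path's end and an N2-C3 distance of 1.92 Å at the saddle. The guess of 2.03 Å for N2-C3 came out 0.11 Å too long. The potential approximates ωB97M-V in def2-TZVPD.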